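The forecaster could see the drawn structures, the list of bonds that change, and the method to be used. It could see no energy, no distance and no bond order. The reactant is `C=CCCC(C)(N)O`, and with labels it reads `N[C:8](CC[CH:1]=[CH2:3])([OH:2])[CH3:5]`. C8 carries an amino group, the hydroxyl group made of O2 and H2, the methyl carbon C5, and a chain of two methylene groups that runs to the alkene carbon C1. C3 is the terminal carbon of that alkene. The product is `[CH3:3][CH:1]([CH3:5])CC[C:8](N)=[O:2]`. Between the two drawings O2-H2 breaks and C3-H2 forms. C5-C8 breaks and C1-C5 forms. C8-O2 rises to a double bond and C1-C3 drops to a single bond. The six reacting atoms C8, O2, H2, C3, C1 and C5 make up a ring at the transition state.

The forecaster reasoned that a migrating hydrogen could bridge two centres with ease. It thought that a migrating methyl carbon would have to take up a five-coordinate arrangement with poor overlap. The forecaster expected both transfers to happen in one step. It argued that the tether between C8 and C1 would fuse a second ring onto the six-membered one and add to the cost. In the forecaster's view the amino group would help the new carbonyl, but it thought that this could do nothing for the carbon shift itself. The barrier was therefore expected to be very high despite a strong drive toward the amide. For C5-C8 the forecaster pictured a bond that should be stretched beyond a normal single bond with the methyl group in the bridging region. The hydrogen transfer was thought to be the easier of the two, and O2-H2 should accordingly stand near the middle of its transfer. The forecaster judged bond breaking and bond making to be comparably advanced, and it reasoned that the drive toward the product would be offset by the difficult carbon migration. It therefore expected a central transition state.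

Now the calculated geometry. The saddle point shows 1.57 Å for C3-H2 and 2.27 Å for C1-C5 and 1.10 Å for O2-H2 and 2.37 Å for C5-C8 at the transition state. On what the electronic measures mean: the bond orders are of Wiberg's kind, in the IAO basis and the charges are IAO charges, at B3LYP-D3(BJ)/def2-SVP on the data set's geometries. The two breaking bonds come with a direct comparison: the bond order of C5-C8 at the transition state, 0.29, is smaller than that of O2-H2, 0.57. The two forming bonds have one as well: the bond order of C1-C5 at the transition state, 0.41, is larger than that of C3-H2, 0.27. On how far the two breaking bonds have changed: C5-C8 stands at 70% of its change in bond order at the transition state, and O2-H2 stands at 32% of its change in bond order. Over all four bonds, on average the four forming and breaking bonds stand at 43% of their change in bond order. The calculation also gives a synchronicity of 0.78 at the transition state. The migrating methyl carbon carries a charge of -0.59 e on C5 at the transition state, and the carbon that bears the amino group carries a charge of 0.41 e on C8.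

Next the energies, and a word on their convention: the level is B3LYP-D3/TZVP in the gas phase and the energies are given in electronic energy, unless something else is named; a barrier is counted from the reactant as the data set optimised it on its own. The energies are the RGD1 data set's own, at B3LYP-D3/TZVP; the set assigned the saddle point to this reaction with a trained classifier and reports no path followed from it at a DFT level; bond orders and charges are ours, at B3LYP-D3(BJ)/def2-SVP on the data set's geometries. The calculation gives a 78.0 kcal/mol barrier in electronic energy at B3LYP-D3/TZVP in the gas phase (above the reactant as the data set optimised it on its own). For the two sides it gives a -30.1 kcal/mol reaction energy in electronic energy at B3LYP-D3/TZVP in the gas phase (between the molecules of the two sides, each as the data set optimised it on its own). The way back from the amide has a reverse barrier of 108.0 kcal/mol in electronic energy at B3LYP-D3/TZVP in the gas phase (above the product as the data set optimised it on its own).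

That leaves the four verdicts. On the height of the barrier: the blind forecast of 65.0 kcal/mol for the barrier in electronic energy at B3LYP-D3/TZVP in the gas phase (above the reactant as the data set optimised it on its own) lies 13.0 kcal/mol under the calculated value. On the breaking carbon-carbon bond: the blind forecast of 2.20 Å for C5-C8 at the transition state is 0.17 Å shorter than the calculated value. On the bond between oxygen and hydrogen: the forecast of 1.25 Å for O2-H2 is 0.15 Å longer than the calculated value and counts as a hit. On the position of the saddle point: the blind forecast that the transition state would be central holds: the saddle point is central.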